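Which bonds have to be made and broken in `COC(=O)C[N-:3]/[N+:6](C)=[N:1]/C.C[CH:8]=[CH2:2]>>COC(=O)C[N:3]1[N:6](C)[N:1](C)[CH2:2][C@@H:8]1C`, and what sits at the atoms that react?

The step drawn here, read from left to right, is a 1,3-dipolar cycloaddition of an azimine to an alkene. N1-C2 and N3-C8 are the two bonds that form, and the drawing shows no bond breaking outright. C2-C8 drops to a single bond, and N1-N6 drops to a single bond. The azimine is a chain of three nitrogens: N3 at one end carries the formal negative charge, N6 in the middle carries the formal positive charge, and N1 stands at the other end. Each of these nitrogens has one substituent. N1 and N6 each bear a methyl group, and N3 bears a methylene group attached to a methyl ester. The alkene is propene: C2 is its unsubstituted methylene end, and C8 carries the methyl group and one hydrogen. The product has no formal charges, and its five-membered ring runs through N3, N6, N1, C2 and C8. C8 is a stereocentre there, drawn in one configuration. The transition state of this step is exo.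

The level is B3LYP-D3(BJ)/def2-SVP throughout, and the kind of energy is electronic; every structure stays as optimised in the gas phase; a solvent model changes the energy alone; as its zero a barrier has the separated molecules. From the gas phase to a conductor-like polarizable continuum model of acetonitrile this step's barrier goes from 19.5 kcal/mol to 21.2 kcal/mol: a change of +1.7 kcal/mol. In the class as counted, 203 steps, the same change of medium shifts the barrier by +4.1 kcal/mol in the median, and by +1.7 kcal/mol to +6.3 kcal/mol in eight of ten; this step, itself counted, lies at the lower edge of that span. If a further step of this class is in question, to get the barrier in the conductor-like model of acetonitrile, add 4.1 kcal/mol to the one in the gas phase; the margin that goes with the estimate is 2.4 kcal/mol, the farthest that the span runs from its median; what the margin covers is the shift's spread among the counted steps, not a model's error; more than half of the median shift is margin here (2.4 kcal/mol of 4.1 kcal/mol): the direction carries to a further step, the size much less so. For the step at hand, 19.5 kcal/mol plus 4.1 kcal/mol gives 23.6 kcal/mol; the barrier computed in the conductor-like model of acetonitrile is 21.2 kcal/mol, a distance of 2.4 kcal/mol, inside the margin; had nothing been added, only 1.7 kcal/mol would lie between the two: this step is served better without the rule.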